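Start with what the forecaster could see, and what it could not: it had the structures, the bonds that change, the level and the medium, and it had no number from the calculation. You stand in the same place now. Here is the step: `CC(=O)O[C:8]1=[C:3](C)[N:4](c2ccccc2)[C:9](=[O:7])[C:6]1=[O:1]>>CC(=O)O[C:8](/[C:3](C)=[N:4]/c1ccccc1)=[C:6]=[O:1].[C-:9]#[O+:7]`. The step drawn here, read from left to right, is a loss of carbon monoxide from a pyrrole-2,3-dione to an imidoylketene.

Read the left side with me. The five-membered ring holds N4, C9, C6, C8 and C3. C9 and C6 are bonded to each other, and each carries a carbonyl oxygen, O7 on C9 and O1 on C6. N4 bears the phenyl group, C3 the methyl group and C8 the acetoxy group. What has to go? Two bonds break, N4-C9 and C9-C6, and none forms. C9 leaves with O7 as carbon monoxide. On the right side, N4-C3 rises to a double bond in the imine, C6-C8 rises to a double bond in the ketene, C9-O7 rises to a triple bond in carbon monoxide, and C8-C3 drops to a single bond.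

How hard should that be, and what should the saddle point look like? The forecaster expected the ester oxygen on C8 to stabilise the emerging ketene, which is probably mistaken, as an oxygen substituent generally destabilises a ketene. It expected the aryl group on nitrogen to help delocalise the developing imine, and on its reasoning both effects should lower the cost somewhat. From there it guessed a figure for the barrier. The forecaster argued that the two breaking bonds would differ. It reasoned that C9-C6 would be a weak link between the two carbonyl carbons of a vicinal dione, and that this bond should stretch further. It thought that N4-C9 would be an amide bond steadied by the nitrogen lone pair, and that it would stay closer to a partly bonded length. The forecaster reasoned that the ring would have to open a good way before imine and ketene could form, and it concluded that the transition state should lie roughly midway.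

Now open the calculation. The saddle point has a single imaginary frequency of 160i cm-1, and the path has a single stage. What happens on the nitrogen side of C9? The path runs from an N4-C9 distance of 1.41 Å at the reactant end of the path to an N4-C9 distance of 2.26 Å at the transition state. The forecast of 1.80 Å for N4-C9 is 0.46 Å shorter than the calculated value. And on the other side of C9? Here the path runs from a C9-C6 distance of 1.57 Å at the reactant end of the path to a C9-C6 distance of 2.39 Å at the transition state. The forecast of 2.15 Å for C9-C6 is 0.24 Å shorter than the calculated value. Look next at the motion across the saddle point. Of the stretching of the two breaking bonds in the imaginary mode, C9-C6 makes up 63%.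

How far have the bonds come? By bond order is meant the Wiberg bond order in the IAO basis, by charge the IAO charge, at B3LYP-D3(BJ)/def2-SVP. The bond order of N4-C9 at the transition state, 0.21, and that of C9-C6, 0.17, are about the same. Around the opening ring, the saddle point has an N4-C3 bond order of 1.69 at the transition state, a C6-C8 bond order of 1.48 and a C8-C3 bond order of 1.12. The two carbonyl groups show a C9-O7 bond order of 2.40 and a C6-O1 bond order of 2.04. The two breaking bonds have made 81% of their change in bond order on average, with a synchronicity of 1.00 at the transition state. The blind forecast that the transition state would be central does not hold: this is a late transition state.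

Follow the charge as well. On the departing carbon the path runs from 0.38 e on C9 at the reactant end of the path to 0.17 e on C9 at the transition state. The future ketene carbon goes from 0.29 e on C6 at the reactant end of the path to 0.44 e on C6 at the transition state, and the nitrogen from -0.16 e on N4 at the reactant end of the path to -0.25 e on N4 at the transition state.

What does all of this cost you? The level is ωB97M-V/def2-TZVP//B3LYP-D3(BJ)/def2-SVP in the gas phase and the energies are given in enthalpy, unless something else is named; a barrier is counted from the minimum at the reactant end of the path. Across the whole step the calculation has a 28.8 kcal/mol reaction energy in enthalpy between the minima at the two ends of the path at ωB97M-V/def2-TZVP//B3LYP-D3(BJ)/def2-SVP in the gas phase. And how high is the climb to the saddle point? On the geometries optimised at B3LYP-D3(BJ)/def2-SVP, the saddle point's and those of the minima on both sides, the barrier in enthalpy above the minimum at the reactant end of the path in the gas phase comes to 43.3 kcal/mol at B3LYP-D3(BJ)/def2-SVP, 52.1 kcal/mol at PBE0-D3(BJ)/def2-SVP, 49.7 kcal/mol at ωB97X-D/def2-SVP, 44.5 kcal/mol at ωB97X-D/def2-TZVP and 41.0 kcal/mol at ωB97M-V/def2-TZVP. The blind forecast of 34.0 kcal/mol for the barrier in enthalpy above the minimum at the reactant end of the path at ωB97M-V/def2-TZVP//B3LYP-D3(BJ)/def2-SVP in the gas phase lies 7.0 kcal/mol under the calculated value.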